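The forecaster saw the drawn structures, the bonds that change, the level of theory and the medium; it saw no energy, no length and no bond order from the calculation. The reactant is `C/[CH:9]=[C:8](\N)[C:1](=O)[C:7](N)=O`, an open chain. C9 carries a methyl group and is joined by a double bond to C8. C8 bears an amino group and is bonded to the ketone carbon C1, and C1 in turn is bonded to the amide carbon C7. The product is `C[C@H:9]1[C:1](=O)[C@:8]1(N)[C:7](N)=O`, in which C1, C8 and C9 make up a three-membered ring that keeps the ketone oxygen on C1. To get there, C1-C9 forms, C7-C8 forms, and C1-C7 breaks. The carboxamide group therefore moves from C1 to C8 in the same step in which the ring closes. The double bond C8-C9 drops to a single bond. No second molecule takes part.

The forecaster reasoned that the whole cost would be paid by bending the conjugated chain into the small ring while one carbon-carbon single bond is traded for another. It reasoned that the reactant would give up the conjugation of the amino group, the double bond and both carbonyl groups. The forecaster judged that the product should lie above the reactant in energy, and it inferred that the transition state should look like the product. The forecaster thought that the amino group could support some positive character on C8, and it thought that the migrating amide carbon could take up some negative character. It reasoned that this help should keep the barrier below that of an unassisted shift of the same kind. The forecaster pictured C7 bridging C1 and C8 at the transition state. It expected the breaking bond to be stretched beyond a normal single bond, and it expected the forming bond from C7 to be of almost the same length.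

The geometry comes before the energy. At the saddle point the reacting atoms form a ring of four atoms, and the optimised structure has a single imaginary frequency of 364i cm-1. The bond from which C7 departs starts as C1-C7 measuring 1.56 Å at the reactant end of the path, and the calculation finds C1-C7 measuring 1.90 Å at the transition state. On this distance, the forecast of 2.05 Å for C1-C7 was 0.15 Å too long, which counts as a hit. The bond that receives the migrating carbon appears as C7-C8 measuring 2.19 Å, on its way to C7-C8 measuring 1.52 Å at the product end of the path. The blind forecast of 2.00 Å for C7-C8 at the transition state was 0.19 Å too short. The ring-closing contact is found as C1-C9 measuring 1.55 Å.

The motion along the imaginary mode can be divided among the three bonds: of the stretching of the three forming and breaking bonds in the imaginary mode, C1-C7 makes up 80%, and of the stretching of the three forming and breaking bonds in the imaginary mode, C7-C8 makes up 19%.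

How far has each bond come? For what follows, by bond order is meant the Wiberg bond order in the IAO basis, by charge the IAO charge, at B3LYP-D3(BJ)/def2-SVP. For the ring closure, C1-C9 has made 84% of its change in bond order at the transition state. For the departing bond, C1-C7 has made 55% of its change in bond order, and for the arriving one, C7-C8 has made 23% of its change in bond order. Over all of them, on average the three forming and breaking bonds stand at 54% of their change in bond order. As to where the saddle point lies along the path, the blind forecast that the transition state would be late does not hold: this is a central transition state.

The energies remain, and energies are given in electronic energy at ωB97M-V/def2-TZVP//B3LYP-D3(BJ)/def2-SVP in the gas phase, unless something else is named, and a barrier is counted from the minimum at the reactant end of the path. Between the two minima the computed result is a reaction energy of 25.8 kcal/mol in electronic energy between the minima at the two ends of the path at ωB97M-V/def2-TZVP//B3LYP-D3(BJ)/def2-SVP in the gas phase. The climb to the saddle point comes out as a barrier in electronic energy above the minimum at the reactant end of the path at ωB97M-V/def2-TZVP//B3LYP-D3(BJ)/def2-SVP in the gas phase that comes to 73.2 kcal/mol. Here the blind forecast of 55.0 kcal/mol for the barrier in electronic energy above the minimum at the reactant end of the path at ωB97M-V/def2-TZVP//B3LYP-D3(BJ)/def2-SVP in the gas phase was 18.2 kcal/mol too low.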